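Groups first, in the reactant `CC(C)[C@]1(C)C[C@@H:8]2[CH:9]=[N:3][C@H:4]1[N:2]=[N:5]2` as drawn. C4 carries the azo nitrogen N2, the imine nitrogen N3 and one hydrogen, and its neighbour is a quaternary carbon with a methyl and an isopropyl group. C8 carries the azo nitrogen N5, one hydrogen, the imine carbon C9 and a methylene, and that methylene leads back to the quaternary carbon. So C4 and C8 are the bridgeheads, joined by the azo unit of N2 and N5, by the imine unit of N3 and C9, and by the methylene with the quaternary carbon.

Now the bonds that have to change. C8-N5 and N2-C4 break, and N5-N2 rises to a triple bond, so dinitrogen leaves. C8-C9 rises to a double bond and C4-N3 rises to a double bond, while N3-C9 drops to a single bond. The ring that stays has six members and two double bonds: `CC(C)[C@@]1(C)C=NC=CC1`.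

What would one expect from these structures? The forecaster reasoned that ring conjugation and the release of dinitrogen would make the step strongly exothermic, so the transition state should come early. The forecaster argued that the lone pair on N3 could push into the lengthening N2-C4 bond. C8 should get little such help, so N2-C4 was expected to lengthen first with C8-N5 following. The forecaster assumed that an intermediate with one bond broken would be no minimum on this surface, so the whole change should run in one stage through one transition state. For the height, the forecaster reasoned that the weakening at C4 and the gain in conjugation should bring the barrier below that of an unactivated hydrocarbon analogue.

Now along the path, from the reactant end to the product end. Two conventions to keep straight for later. For the bonds, the bond orders are of Wiberg's kind, in the IAO basis and the charges are IAO charges. For the energies, the level is B3LYP-D3(BJ)/def2-SVP in the gas phase and the energies are given in electronic energy, unless something else is named; a barrier is counted from the minimum at the reactant end of the path.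

The pair to watch is C8-N5 and N2-C4, the two bonds that break. 25% into the stretch of the path in which the bonds change, the electronic energy at B3LYP-D3(BJ)/def2-SVP in the gas phase stands at 7.9 kcal/mol above the minimum at the reactant end of the path; C8-N5 is 1.86 Å long (bond order 0.56), N2-C4 is 1.77 Å long (0.62).

Where does the transition state lie on this stretch? The transition state comes at 27% of the stretch of the path in which the bonds change. The blind forecast that the transition state would be early holds: judged by how far the bond changes have come, the transition state is early.

How high is it? The climb comes out as a barrier in electronic energy above the minimum at the reactant end of the path at B3LYP-D3(BJ)/def2-SVP in the gas phase that comes to 8.0 kcal/mol. Beside it stands a barrier in electronic energy above the minimum at the reactant end of the path at ωB97M-V/def2-TZVP//B3LYP-D3(BJ)/def2-SVP in the gas phase that comes to 11.2 kcal/mol. Regarding the height of the climb, the blind forecast of 27.0 kcal/mol for the barrier in electronic energy above the minimum at the reactant end of the path at B3LYP-D3(BJ)/def2-SVP in the gas phase was 19.0 kcal/mol too high.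

Past the saddle point, the same two bonds are worth another look. 48% into the stretch of the path in which the bonds change, the electronic energy at B3LYP-D3(BJ)/def2-SVP in the gas phase stands at 1.4 kcal/mol above the minimum at the reactant end of the path; C8-N5 is 2.11 Å long (bond order 0.26), N2-C4 is 2.00 Å long (0.30).

Do the two bonds change together or one after the other? C8-N5 reaches half of its change at 32% of the stretch of the path in which the bonds change, and N2-C4 reaches half of its change at 36% of that stretch. The blind forecast that N2-C4 would change before C8-N5 along the path stays open: the calculation does not settle it. For the overall shape of the path, the forecast that the path would run in one stage holds: along the path the bonds change in one stage.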